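`CC[C:1]#[N+:7][O-:4].O=C1C=CC(=O)[CH:3]=[C:2]1Cl`

Two bonds have to be made in this step, C1-C2 and O4-C3, and no bond is broken outright. C1 is the carbon of the nitrile oxide `CC[C:1]#[N+:7][O-:4]`, where it carries the ethyl group and is drawn with a triple bond to N7; O4 is the terminal oxygen on N7. C2 and C3 are the two ends of one ring double bond of the chloroquinone `O=C1C=CC(=O)[CH:3]=[C:2]1Cl`: C2 bears the chlorine, C3 a hydrogen, and each of them stands next to a carbonyl carbon. When C1-C2 forms and O4-C3 closes, C1-N7 drops to a double bond and C2-C3 drops to a single bond. The product `CC[C:1]1=[N:7][O:4][C@@H:3]2C(=O)C=CC(=O)[C@:2]12Cl` then holds a new five-membered ring fused to the six-membered ring, and the chlorine stands on the ring-fusion carbon that is bonded to C1.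

At the saddle point the reacting atoms C1, N7, O4, C3 and C2 form a ring of five atoms. The saddle point and the minima on both sides were optimised at B3LYP-D3(BJ)/def2-SVP, and every other level named below is a single point on those structures. Two questions are open. How high does the saddle point lie above the two separated molecules? And how differently is that height given from one level to another?

A convention comes before the energies: unless something else is named, an energy here is an electronic energy at B3LYP-D3(BJ)/def2-SVP in the gas phase, and a barrier is counted from the separated molecules. For the geometry's own level the calculation finds a barrier in electronic energy above the separated molecules at B3LYP-D3(BJ)/def2-SVP in the gas phase that comes to 4.5 kcal/mol. The accompanying energy change of the step is a -32.5 kcal/mol reaction energy in electronic energy between the separate, relaxed molecules of the two sides at B3LYP-D3(BJ)/def2-SVP in the gas phase.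

The next level keeps the name of the functional and changes the basis set, and it yields a barrier in electronic energy above the separated molecules at B3LYP-D3(BJ)/def2-TZVP//B3LYP-D3(BJ)/def2-SVP in the gas phase that comes to 9.0 kcal/mol. As for the shift, going from B3LYP-D3(BJ)/def2-SVP to B3LYP-D3(BJ)/def2-TZVP//B3LYP-D3(BJ)/def2-SVP, in electronic energy in the gas phase, raises the barrier, counted from the separated molecules, by 4.5 kcal/mol. Here the step has a -26.9 kcal/mol reaction energy in electronic energy between the separate, relaxed molecules of the two sides at B3LYP-D3(BJ)/def2-TZVP//B3LYP-D3(BJ)/def2-SVP in the gas phase.

A level of another name comes next, with a barrier in electronic energy above the separated molecules at M06-2X/6-31G(d)//B3LYP-D3(BJ)/def2-SVP in the gas phase that comes to 8.6 kcal/mol. Against the geometry's own level, going from B3LYP-D3(BJ)/def2-SVP to M06-2X/6-31G(d)//B3LYP-D3(BJ)/def2-SVP, in electronic energy in the gas phase, raises the barrier, counted from the separated molecules, by 4.1 kcal/mol.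

The remaining three levels share one functional name and differ in basis set. With the basis set of the optimisation, going from B3LYP-D3(BJ)/def2-SVP to ωB97X-D/def2-SVP//B3LYP-D3(BJ)/def2-SVP, in electronic energy in the gas phase, raises the barrier, counted from the separated molecules, by 4.0 kcal/mol. With the triple-zeta set of the same family, going from B3LYP-D3(BJ)/def2-SVP to ωB97X-D/def2-TZVP//B3LYP-D3(BJ)/def2-SVP, in electronic energy in the gas phase, raises the barrier, counted from the separated molecules, by 8.8 kcal/mol. The third of them gives a barrier in electronic energy above the separated molecules at ωB97X-D/6-311+G(d,p)//B3LYP-D3(BJ)/def2-SVP in the gas phase that comes to 10.4 kcal/mol. Outside that comparison, ωB97M-V/def2-TZVP, which benchmarks usually find more accurate, gives this step a reaction energy of -38.8 kcal/mol on the same geometries. ωB97M-V/def2-TZVP also gives this step a barrier of 9.5 kcal/mol, though there it is not clearly the better level.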